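`CN(C)[C:9](COC/[CH:6]=[CH:5]/[CH:7]=[CH2:2])=[CH2:8]`

On C9 sits a dimethylamino group, and C9 is double-bonded to C8, a methylene end. A chain of carbon, oxygen and carbon leads from C9 to C6, the first atom of the diene C6, C5, C7, C2, which ends in a methylene at C2. The step runs `CN(C)[C:9](COC/[CH:6]=[CH:5]/[CH:7]=[CH2:2])=[CH2:8]>>CN(C)[C@@:9]12COC[C@@H:6]1[CH:5]=[CH:7][CH2:2][CH2:8]2`.

As drawn, from left to right, this step is an intramolecular Diels-Alder reaction.

Which bonds change? Two bonds form, C2-C8 and C6-C9. C7-C5 rises to a double bond, while C2-C7, C5-C6 and C8-C9 each drop to a single bond. The product holds a six-membered carbocycle fused to a five-membered ring containing the oxygen.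

What should such a step cost? From the structures one would expect the amino group to make the C8-C9 double bond electron-rich, and the forecaster reasoned that a diene with only alkyl substituents would be poorly matched to it. The short tether should help by holding the partners close, but it should also twist the forming six-membered ring. The forecaster concluded that the step would need somewhat more than the same reaction between unactivated, untethered partners.

And what should it release? The forecaster reasoned that exchanging pi bonds for sigma bonds would release a great deal of energy. It expected the quaternary carbon at C9 and the lost conjugation of the nitrogen lone pair to trim that release.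

What follows is electronic energy at ωB97M-V/def2-TZVP on geometries from B3LYP-D3(BJ)/def2-SVP in the gas phase, with each barrier counted from the reactant at its lowest located minimum, wherever nothing else is named.

How high is the climb, then? The calculation gives a 29.6 kcal/mol barrier at ωB97M-V/def2-TZVP//B3LYP-D3(BJ)/def2-SVP in the gas phase, in electronic energy, above the reactant at its lowest located minimum. The blind forecast of 26.0 kcal/mol for the barrier in electronic energy above the reactant at its lowest located minimum at ωB97M-V/def2-TZVP//B3LYP-D3(BJ)/def2-SVP in the gas phase came out 3.6 kcal/mol too low.

What does the number become in other kinds of energy? With zero-point energy comes a 30.5 kcal/mol barrier at ωB97M-V/def2-TZVP//B3LYP-D3(BJ)/def2-SVP in the gas phase, in electronic energy with zero-point energy, above the reactant at its lowest located minimum. Enthalpy brings a 29.1 kcal/mol barrier at ωB97M-V/def2-TZVP//B3LYP-D3(BJ)/def2-SVP in the gas phase, in enthalpy, above the reactant at its lowest located minimum. Free energy brings a 33.9 kcal/mol barrier at ωB97M-V/def2-TZVP//B3LYP-D3(BJ)/def2-SVP in the gas phase, in free energy (harmonic, 1 atm), above the reactant at its lowest located minimum. A change of standard state gives a 33.9 kcal/mol barrier at ωB97M-V/def2-TZVP//B3LYP-D3(BJ)/def2-SVP in the gas phase, in free energy (harmonic, 1 M), above the reactant at its lowest located minimum.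

The treatment of low modes after Grimme gives each vibration an entropy between that of a harmonic oscillator and that of a free rotor, closer to the rotor the softer the vibration, while zero-point energy and enthalpy stay harmonic. This treatment yields a 32.7 kcal/mol barrier at ωB97M-V/def2-TZVP//B3LYP-D3(BJ)/def2-SVP in the gas phase, in free energy (low modes after Grimme, 1 atm), above the reactant at its lowest located minimum. The other standard state gives a 32.7 kcal/mol barrier at ωB97M-V/def2-TZVP//B3LYP-D3(BJ)/def2-SVP in the gas phase, in free energy (low modes after Grimme, 1 M), above the reactant at its lowest located minimum.

Where does the step lead? The path ends at a reaction energy of -33.2 kcal/mol at ωB97M-V/def2-TZVP//B3LYP-D3(BJ)/def2-SVP in the gas phase, in electronic energy, between the minima at the two ends of the path. The geometry method gives a reaction energy of -27.3 kcal/mol at B3LYP-D3(BJ)/def2-SVP in the gas phase, in electronic energy, between the minima at the two ends of the path. Last comes a reaction energy of -31.5 kcal/mol at ωB97M-V/def2-TZVP//B3LYP-D3(BJ)/def2-SVP in the gas phase, in electronic energy, between the reactant and the product, each at its lowest located minimum. The blind forecast of -36.0 kcal/mol for the reaction energy in electronic energy between the reactant and the product, each at its lowest located minimum at ωB97M-V/def2-TZVP//B3LYP-D3(BJ)/def2-SVP in the gas phase came out 4.5 kcal/mol too low.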